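The first reactant, `[CH2:1]=[O+:6][O-:8]`, is a chain of three heavy atoms: the methylene carbon C1, the central oxygen O6 with a formal positive charge, and the terminal oxygen O8 with a formal negative charge. The second, `[CH2:9]=[C:7](C=O)CC`, carries its double bond between C7 and the unsubstituted methylene carbon C9. An ethyl group and an aldehyde group both sit on C7. In the product `CC[C:7]1(C=O)[CH2:1][O:6][O:8][CH2:9]1` a ring of five atoms holds the two oxygens side by side. C1-C7 forms and O8-C9 forms. C1-O6 drops to a single bond, and C7-C9 drops to a single bond. C7 ends up bonded to four carbon atoms. The transition state is of the exo shape, with the aldehyde's carbonyl group s-trans to the reacting C7-C9 double bond.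

The forecaster reasoned that the three-atom partner is very high in energy, so that its intrinsic barrier toward an alkene should be small. It reasoned that the aldehyde group would help the closure at C9, while the two substituents on C7 should cost something at the new quaternary centre. For the reaction energy the forecaster expected a strongly negative value, since a weak dipole and one pi bond would be exchanged for two sigma bonds. It thought that the lost conjugation of the aldehyde group would trim this gain.

A convention comes before any number: unless something else is named, an energy here is an electronic energy at ωB97M-V/def2-TZVP on geometries from B3LYP-D3(BJ)/def2-SVP in the gas phase, and a barrier is counted from the separated molecules. For this saddle point the calculation finds a barrier in electronic energy above the separated molecules at ωB97M-V/def2-TZVP//B3LYP-D3(BJ)/def2-SVP in the gas phase that comes to -3.7 kcal/mol. On the height of the step, the blind forecast of 9.0 kcal/mol for the barrier in electronic energy above the separated molecules at ωB97M-V/def2-TZVP//B3LYP-D3(BJ)/def2-SVP in the gas phase lies 12.7 kcal/mol over the calculated value. The energy of the ring closure is a reaction energy in electronic energy between the separate, relaxed molecules of the two sides at ωB97M-V/def2-TZVP//B3LYP-D3(BJ)/def2-SVP in the gas phase that comes to -65.4 kcal/mol. The blind forecast of -52.0 kcal/mol for the reaction energy in electronic energy between the separate, relaxed molecules of the two sides at ωB97M-V/def2-TZVP//B3LYP-D3(BJ)/def2-SVP in the gas phase lies 13.4 kcal/mol over the calculated value.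

From where else can the height of this saddle point be counted? The other starting point yields a barrier in electronic energy above the complex of the two partners at ωB97M-V/def2-TZVP//B3LYP-D3(BJ)/def2-SVP in the gas phase that comes to 1.8 kcal/mol. At the level of the geometries, counted from the complex of the two partners the barrier in electronic energy at B3LYP-D3(BJ)/def2-SVP in the gas phase is 7.5 kcal/mol higher than counted from the separated molecules. One caution: in a basis of this size each partner borrows the other's basis functions once the two are close, which lowers the complex and the transition state by a few kcal/mol against the separated molecules (basis-set superposition).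

The level of theory is the remaining variable, with the geometries left as they are. Side by side, the barrier in electronic energy above the separated molecules in the gas phase, always with the saddle point and the minima on both sides as optimised at B3LYP-D3(BJ)/def2-SVP, comes to -7.0 kcal/mol at B3LYP-D3(BJ)/def2-SVP, -4.2 kcal/mol at M06-2X/6-311+G(d,p), -5.4 kcal/mol at M06-2X/6-31G(d), -7.2 kcal/mol at PBE0-D3(BJ)/def2-SVP and -3.7 kcal/mol at ωB97M-V/def2-TZVP. Against the geometry's own level, in electronic energy in the gas phase, the change from B3LYP-D3(BJ)/def2-SVP to M06-2X/6-311+G(d,p)//B3LYP-D3(BJ)/def2-SVP raises the barrier, counted from the separated molecules, by 2.8 kcal/mol. With the same functional in the other basis, in electronic energy in the gas phase, the change from B3LYP-D3(BJ)/def2-SVP to M06-2X/6-31G(d)//B3LYP-D3(BJ)/def2-SVP raises the barrier, counted from the separated molecules, by 1.6 kcal/mol. Finally, in electronic energy in the gas phase, the change from B3LYP-D3(BJ)/def2-SVP to PBE0-D3(BJ)/def2-SVP//B3LYP-D3(BJ)/def2-SVP moves the barrier, counted from the separated molecules, by 0.2 kcal/mol, which counts as about the same.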